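Look first at the reaction as drawn: `CC(C)[N:5]=[N+:3]=[N-:4].C1COC([C:8]#[CH:7])O1>>CC(C)[n:5]1[n:3][n:4][cH:7][c:8]1C1OCCO1`. The azide chain runs N5, N3, N4, and N5 carries the isopropyl group. On the other partner, C7 is the alkyne end with its hydrogen, and C8 carries the dioxolane ring. What must happen? N5-C8 and N4-C7 are the two new bonds, and they close a ring of five atoms.

The step drawn here, read from left to right, is a 1,3-dipolar cycloaddition of an azide to an alkyne.

So how high is the barrier of this saddle point? And when you quote it, which number do you mean? Does the answer move with the kind of energy, with the level, with the medium? Let us take these questions in turn.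

The setting, unless another is named: electronic energy, ωB97M-V/def2-TZVP//B3LYP-D3(BJ)/def2-SVP, the gas phase, with a barrier measured from the complex of the two partners. Here the calculation finds a barrier that comes to 21.3 kcal/mol above the complex of the two partners, in electronic energy at ωB97M-V/def2-TZVP//B3LYP-D3(BJ)/def2-SVP in the gas phase.

Now go through the kinds of energy, one at a time. Zero-point energy comes first, with a barrier that comes to 21.3 kcal/mol above the complex of the two partners, in electronic energy with zero-point energy at ωB97M-V/def2-TZVP//B3LYP-D3(BJ)/def2-SVP in the gas phase. Enthalpy comes next, with a barrier that comes to 20.3 kcal/mol above the complex of the two partners, in enthalpy at ωB97M-V/def2-TZVP//B3LYP-D3(BJ)/def2-SVP in the gas phase. What about free energy? There you meet a barrier that comes to 23.5 kcal/mol above the complex of the two partners, in free energy (harmonic, 1 atm) at ωB97M-V/def2-TZVP//B3LYP-D3(BJ)/def2-SVP in the gas phase. Try that same switch on the geometry's own level: the barrier, counted from the complex of the two partners, rises by 2.2 kcal/mol when free energy (harmonic, 1 atm) takes the place of electronic energy at B3LYP-D3(BJ)/def2-SVP in the gas phase. Then treat the low modes differently, and you reach a barrier that comes to 22.7 kcal/mol above the complex of the two partners, in free energy (low modes after Grimme, 1 atm) at ωB97M-V/def2-TZVP//B3LYP-D3(BJ)/def2-SVP in the gas phase.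

One term remains. A standard state is the reference concentration of each dissolved species, to which its free energy is tied. With that change, the harmonic treatment gives a barrier that comes to 23.5 kcal/mol above the complex of the two partners, in free energy (harmonic, 1 M) at ωB97M-V/def2-TZVP//B3LYP-D3(BJ)/def2-SVP in the gas phase, and the other treatment gives a barrier that comes to 22.7 kcal/mol above the complex of the two partners, in free energy (low modes after Grimme, 1 M) at ωB97M-V/def2-TZVP//B3LYP-D3(BJ)/def2-SVP in the gas phase.

Now keep the geometries and change the level. What do you get? Side by side, the barrier in electronic energy above the complex of the two partners in the gas phase, always with the saddle point and the minima on both sides as optimised at B3LYP-D3(BJ)/def2-SVP, comes to 17.3 kcal/mol at B3LYP-D3(BJ)/def2-SVP, 18.3 kcal/mol at PBE0-D3(BJ)/def2-TZVP, 20.4 kcal/mol at ωB97X-D/def2-SVP and 21.3 kcal/mol at ωB97M-V/def2-TZVP. Take the shifts one by one. With B3LYP-D3(BJ)/def2-SVP as the reference, PBE0-D3(BJ)/def2-TZVP//B3LYP-D3(BJ)/def2-SVP moves the barrier, counted from the complex of the two partners, by no more than 1.0 kcal/mol, in electronic energy in the gas phase: the two values count as about the same. Next in the row, with B3LYP-D3(BJ)/def2-SVP as the reference, ωB97X-D/def2-SVP//B3LYP-D3(BJ)/def2-SVP gives a barrier, counted from the complex of the two partners, that is 3.1 kcal/mol higher, in electronic energy in the gas phase.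

Last, what of a surrounding medium? Begin with acetonitrile: the barrier, counted from the complex of the two partners, moves by 0.6 kcal/mol on the way from the gas phase into a conductor-like polarizable continuum model of acetonitrile, at B3LYP-D3(BJ)/def2-SVP, in electronic energy: the two values count as about the same. With its second model, the barrier, counted from the complex of the two partners, moves by 0.2 kcal/mol on the way from the gas phase into the SMD (solvation model based on density) continuum model of acetonitrile, at B3LYP-D3(BJ)/def2-SVP, in electronic energy: the two values count as about the same. Now toluene: the barrier, counted from the complex of the two partners, moves by 0.3 kcal/mol on the way from the gas phase into a conductor-like polarizable continuum model of toluene, at B3LYP-D3(BJ)/def2-SVP, in electronic energy: the two values count as about the same. And with its second model, the barrier, counted from the complex of the two partners, moves by 0.2 kcal/mol on the way from the gas phase into the SMD (solvation model based on density) continuum model of toluene, at B3LYP-D3(BJ)/def2-SVP, in electronic energy: the two values count as about the same.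

Where does the step lead? The step shows a -71.1 kcal/mol reaction energy between the minima at the two ends of the path, in electronic energy at B3LYP-D3(BJ)/def2-SVP in the gas phase. The same step has a -72.5 kcal/mol reaction energy between the minima at the two ends of the path, in electronic energy at ωB97M-V/def2-TZVP//B3LYP-D3(BJ)/def2-SVP in the gas phase.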